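The bonds to be made and broken are three, as the reaction `COC[C@@H:6](C)[CH2:3][O:7][CH:5]=[O:1]>>COC[C:6](C)=[CH2:3].[O:7]=[CH:5][OH:1]` draws them: H6-O1 forms, H6-C6 breaks and C3-O7 breaks. The step drawn here, read from left to right, is an ester pyrolysis (syn elimination of an acid from a carboxylic or carbonic ester).

In the reactant `COC[C@@H:6](C)[CH2:3][O:7][CH:5]=[O:1]`, C6 carries H6 and is joined to C3, the methylene carbon that holds O7. O7 is linked to C5, and C5 bears the carbonyl oxygen O1. C6 also bears a methyl group and a methoxymethyl group, and neither enters the drawn changes. Read around the ester group, H6 has to pass from C6 to O1, and the chain of atoms that links those two runs through C3, O7 and C5. The oxygen of the methoxymethyl group lies outside this chain. On the product side, C6-C3 rises to a double bond in the alkene `[CH2:3]=[C:6](C)COC`. In the acid `[O:7]=[CH:5][OH:1]`, O7-C5 rises to a double bond and C5-O1 drops to a single bond. At the transition state the reacting atoms form a ring of six atoms: H6, O1, C5, O7, C3 and C6.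

Two matters are open in this case: the place of the transition state along the path, and its height. Two conventions apply to all the numbers that bear on them. The level is B3LYP-D3(BJ)/def2-SVP in the gas phase and the energies are given in electronic energy, unless something else is named; a barrier is counted from the minimum at the reactant end of the path. The bond orders are of Wiberg's kind, in the IAO basis and the charges are IAO charges.

The account keeps to the changing bonds named above. The atoms to watch are H6, with its partners C6 and O1, and the pair C3 and O7: at 5% of the stretch of the path in which the bonds change the electronic energy at B3LYP-D3(BJ)/def2-SVP in the gas phase is 20.0 kcal/mol above the minimum at the reactant end of the path, with H6-O1 at 1.77 Å (bond order 0.05), H6-C6 at 1.08 Å (0.86), C3-O7 at 1.48 Å (0.89).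

Where does the transition state lie? The transition state comes at 67% of the stretch of the path in which the bonds change. How far has the change in bond order gone at that point? The three forming and breaking bonds have made 52% of their change in bond order at the transition state, on average: by that measure (under 40% early, over 60% late) it is central; where it lies on the way, in per cent of the stretch, is another measure. Along the path the bonds change in one stage.

How high does the transition state stand? The computed climb comes out as a barrier of 49.7 kcal/mol in electronic energy above the minimum at the reactant end of the path at B3LYP-D3(BJ)/def2-SVP in the gas phase. Beside it stands a barrier of 54.1 kcal/mol in electronic energy above the minimum at the reactant end of the path at ωB97M-V/def2-TZVP//B3LYP-D3(BJ)/def2-SVP in the gas phase.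

The same five atoms, H6, C6, O1, C3 and O7, are the ones to look at on the crest of the path: at 67% of the stretch of the path in which the bonds change the electronic energy at B3LYP-D3(BJ)/def2-SVP in the gas phase is 49.7 kcal/mol above the minimum at the reactant end of the path, with H6-O1 at 1.33 Å (bond order 0.35), H6-C6 at 1.30 Å (0.46), C3-O7 at 2.02 Å (0.36). The point at 67% of that stretch is not the path's end: its energy stands 38.5 kcal/mol above the minimum at the product end of the path. The calculation gives a reaction energy of 11.2 kcal/mol in electronic energy between the minima at the two ends of the path at B3LYP-D3(BJ)/def2-SVP in the gas phase.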